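The one bond that has to be broken in `C[C@@H:4]1[CH:5]=[C:8](OC(F)(F)F)[O:1]1>>C/[CH:4]=[CH:5]/[C:8](OC(F)(F)F)=[O:1]` is O1-C4. The step drawn here, read from left to right, is a four-electron ring opening of a 2H-oxete. The reactant, `C[C@@H:4]1[CH:5]=[C:8](OC(F)(F)F)[O:1]1`, is a four-membered ring of one oxygen and three carbons, with O1 bonded to both C4 and C8 and C5 lying between C4 and C8 on the other side of the ring. C4 is the one saturated ring carbon. It carries a methyl group and a hydrogen, and it is a stereocentre, drawn with a defined configuration. C5 carries a single hydrogen and is joined to C8 by the one double bond of the ring. C8 carries no hydrogen. Besides O1 and C5 it bears a trifluoromethoxy group, whose oxygen stands outside the ring and links C8 to a carbon with three fluorines. The bonds of that group are the same on both sides of the arrow, as is the bond that joins it to C8. The methyl group on C4 is likewise unchanged. O1-C4 breaks, and with it the ring opens. O1-C8 rises to a double bond. C5-C4 rises to a double bond. C8-C5 drops to a single bond. The product, `C/[CH:4]=[CH:5]/[C:8](OC(F)(F)F)=[O:1]`, is an open-chain trifluoromethyl ester. New in it are the carbonyl group at C8, which still bears the trifluoromethoxy group, and the trans alkene between C4 and C5, with the methyl group and a hydrogen on C4 and a hydrogen and the ester carbon on C5. Electronic energies in the gas phase, barriers from the reactant at its lowest located minimum; both levels on geometries from B3LYP-D3(BJ)/def2-SVP. At M06-2X/def2-TZVP this step's barrier is 23.4 kcal/mol, at ωB97M-V/def2-TZVP 20.5 kcal/mol: a move by -2.9 kcal/mol. Of its class 206 steps are computed alike: for them that move has a median of -2.7 kcal/mol, and eight of ten lie between -3.1 kcal/mol and -2.3 kcal/mol: this step lies inside that span. Add the class's median to a barrier at M06-2X/def2-TZVP: in eight of ten or more of these steps the sum lay within 0.4 kcal/mol of the barrier at ωB97M-V/def2-TZVP; on a next step of the class allow for as much. Held against this step: the sum, 20.7 kcal/mol, lies 0.2 kcal/mol from the barrier at ωB97M-V/def2-TZVP, 20.5 kcal/mol: inside the allowance.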